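`c1coc(/[CH:3]=[CH:5]/[CH:8]=[CH2:4])c1.O=C[C:9](F)=[CH2:2]`

How does the barrier of this ring closure change when the methyl group on C3 of the diene gives way to a 2-furyl group?

Let us begin with what the drawing tells us. Here is the 2-furyl case: `c1coc(/[CH:3]=[CH:5]/[CH:8]=[CH2:4])c1.O=C[C:9](F)=[CH2:2]>>O=C[C@:9]1(F)[C@H:3](c2ccco2)[CH:5]=[CH:8][CH2:4][CH2:2]1`. The diene `[CH2:4]=[CH:8]/[CH:5]=[CH:3]/c1ccco1` meets `[CH2:2]=[C:9](F)C=O`, and in the other member the diene is `[CH2:4]=[CH:8]/[CH:5]=[CH:3]/C`. C4 and C2 are bare methylene ends. C9 carries the fluorine and the formyl group. C3 carries the group that varies, with C5 as its neighbour in the chain. C3-C9 and C4-C2 both form in this step, so a ring of six atoms closes. The change therefore sits directly on an atom that gains a bond.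

From the structures, the forecaster pictured C4 attacking C2 while delocalized character builds at C3. It reasoned that a 2-furyl ring should stabilize that character by conjugation, and that a methyl group should do so only weakly. It also expected the furyl group to raise the diene's highest occupied orbital further than methyl would. Against this the forecaster weighed the conjugation lost as C3 pyramidalizes, and it judged that cost to be the smaller term. The forecaster expected the 2-furyl member to have the lower barrier, and it guessed a size for the gap.

The level is ωB97M-V/def2-TZVP//B3LYP-D3(BJ)/def2-SVP in the gas phase, the energies are given in electronic energy and a barrier is counted from the separated molecules, unless something else is named. As to the two barriers, the blind forecast that the 2-furyl member would have the lower barrier holds: the barrier in electronic energy above the separated molecules at ωB97M-V/def2-TZVP//B3LYP-D3(BJ)/def2-SVP in the gas phase for the methyl member, 16.5 kcal/mol, is higher than that for the 2-furyl member, 15.4 kcal/mol. The blind forecast of 2.0 kcal/mol for the gap by which the 2-furyl member would lie below the other, both barriers taken in electronic energy above the separated molecules at ωB97M-V/def2-TZVP//B3LYP-D3(BJ)/def2-SVP in the gas phase, came out 0.9 kcal/mol too large, which counts as a hit. Read from one member to the other, the barrier in electronic energy above the separated molecules at ωB97M-V/def2-TZVP//B3LYP-D3(BJ)/def2-SVP in the gas phase of the 2-furyl member lies 1.1 kcal/mol below that of the methyl member.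

Now look at the two transition states. The bond orders are of Wiberg's kind, in the IAO basis, at B3LYP-D3(BJ)/def2-SVP. Start with C3-C9, the bond at the changed atom: C3-C9 at the transition state of the 2-furyl member, 2.69 Å, is longer than that bond at the transition state of the methyl member, 2.60 Å. The other new bond is C4-C2, and each member can set its two distances side by side: C4-C2 at the transition state of the methyl member, 2.03 Å, is shorter than C3-C9, 2.60 Å, while C4-C2 at the transition state of the 2-furyl member, 2.02 Å, is shorter than C3-C9, 2.69 Å. How far has each bond come? C4-C2 is further along than C3-C9 at the transition state of the methyl member, and at the transition state of the 2-furyl member, C3-C9 is less advanced than C4-C2. The two members are about the same in the C4-C2 distance, the share of its change in bond order that C4-C2 has made and the share of its change in bond order that C3-C9 has made, all at the transition state. On the position along the path, the transition state is early in both members. At the end of the step, the reaction energy in electronic energy between the separate, relaxed molecules of the two sides at ωB97M-V/def2-TZVP//B3LYP-D3(BJ)/def2-SVP in the gas phase for the methyl member, -46.2 kcal/mol, is lower than that for the 2-furyl member, -43.8 kcal/mol.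

And the C3-C9 distance at the transition state: does it go along with the barrier in this pair?

In this pair the lower barrier in electronic energy above the separated molecules at ωB97M-V/def2-TZVP//B3LYP-D3(BJ)/def2-SVP in the gas phase goes with the longer C3-C9 distance at the transition state.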